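`COc1cccc([C:4]2=[C:7](C(F)(F)F)[CH2:2][C:9](=[O:8])[CH2:5]2)c1>>COc1cccc([C:4]([C:7](C(F)(F)F)=[CH2:2])=[CH2:5])c1.[C-:9]#[O+:8]`

`C[Si](C)(C)C[C:4]1=[C:7](C(F)(F)F)[CH2:2][C:9](=[O:8])[CH2:5]1>>C[Si](C)(C)C[C:4]([C:7](C(F)(F)F)=[CH2:2])=[CH2:5].[C-:9]#[O+:8]`

The two reactions shown share their class: either one, taken from left to right as drawn, is a cheletropic loss of carbon monoxide from a cyclic ketone to a diene.

The single change between the two structures is the group on C4: the 3-methoxyphenyl member carries a 3-methoxyphenyl group there, the (trimethylsilyl)methyl member a (trimethylsilyl)methyl group. On the left-hand side of each reaction stands one molecule, a five-membered ring made up of C4, C7, C2, C9 and C5. It has a double bond between C4 and C7, a trifluoromethyl group on C7, and the ketone carbon C9, which is double-bonded to O8 and flanked by the methylene carbons C2 and C5. On the right-hand side stand two molecules: an open-chain diene and carbon monoxide, made up of C9 and O8. In both members two bonds break, C2-C9 and C5-C9, and the ring is gone. C2-C7 rises to a double bond, and so does C4-C5. C7-C4 drops to a single bond, joining the two inner carbons of the diene, whose methylene ends are C2 and C5. C9-O8, drawn double on the left, is drawn triple on the right, with a negative formal charge on C9 and a positive one on O8. The changed group is attached to C4 on both sides, an atom whose bonds change, and it stands next to C5, the atom at which C5-C9 breaks. The atom bonded to C4 is a ring carbon of the group in the 3-methoxyphenyl member and the methylene carbon bearing silicon in the (trimethylsilyl)methyl member.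

The four numbers rest on the structures optimised at B3LYP-D3(BJ)/def2-SVP, on which the harmonic frequencies are computed at the same level; reaction energies are ranked with their signs, the more negative being the lower, and not ranked at 1.0 kcal/mol or less apart; either member's reaction energy is a difference between the separate, relaxed molecules of the two sides: right-hand side less left-hand side; only the kind of energy changes; level and medium stay B3LYP-D3(BJ)/def2-SVP and the gas phase; a molecule's zero-point-corrected energy takes in, beside the electronic energy, the energy that its harmonic vibrations keep at absolute zero.

The 3-methoxyphenyl member's reaction energy in electronic energy amounts to 33.1 kcal/mol, the (trimethylsilyl)methyl member's to 34.9 kcal/mol: a difference of 1.8 kcal/mol, and the 3-methoxyphenyl member lies lower.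

The reaction energies in the zero-point-corrected energy are 29.3 kcal/mol (the 3-methoxyphenyl member) and 31.0 kcal/mol (the (trimethylsilyl)methyl member); the 3-methoxyphenyl member's reaction energy is the lower of the two, by 1.7 kcal/mol.

Subtracting the 3-methoxyphenyl member's reaction energy from the (trimethylsilyl)methyl member's gives the energy of a formal exchange: the (trimethylsilyl)methyl member's reaction forwards, the 3-methoxyphenyl member's backwards.

The shifts from electronic energy to the zero-point-corrected energy are -3.8 kcal/mol (the 3-methoxyphenyl member) and -3.9 kcal/mol (the (trimethylsilyl)methyl member); the difference was +1.8 kcal/mol and becomes +1.7 kcal/mol: a change of 0.1 kcal/mol.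

For 320 pairs from 264 reactions of the class, 0.1 kcal/mol is the median size of a difference's change, 4.1 kcal/mol that of a reaction energy's shift; in eight pairs out of ten the change is 0.3 kcal/mol or less; of 192 pairs with a lower member in electronic energy, that member is still the lower in the zero-point-corrected energy in 178, the other one in none, and the call is too close in 14; this pair was itself counted.

Looking ahead to the next pair of this class, no correction is applied: the difference in electronic energy is taken over in the zero-point-corrected energy, and eight times out of ten that misses by 0.3 kcal/mol or less; of the 192 ranked pairs the ranking survives in 178; single reaction energies are shifted at least twice as much, 4.1 kcal/mol against 0.1 kcal/mol in the median; the counts compare one setting with the other and give no verdict on the harmonic treatment.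

This pair's own difference changes by 0.1 kcal/mol between the two settings, within the rule's 0.3 kcal/mol; in electronic energy as in the zero-point-corrected energy, the lower reaction energy belongs to the 3-methoxyphenyl member.

How often such an estimate holds was counted on some computed cases of the class; for further cases it may hold less often.

B3LYP-D3(BJ)/def2-SVP puts the electronic reaction energies too high: on the same geometries ωB97M-V/def2-TZVP gives +26.3 kcal/mol for the 3-methoxyphenyl member and +29.5 kcal/mol for the (trimethylsilyl)methyl member.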